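The bonds to make and break in `C[C-:9]([N+:4](c1ccncc1)=[CH2:7])[CH:3]=[C:5](C)[CH3:6]>>C/[C:9]([N:4](c1ccncc1)[CH3:7])=[CH:3]/[C:5](C)=[CH2:6]` are H6-C7, which forms, and H6-C6, which breaks. As drawn, from left to right, this step is a [1,6] shift of hydrogen from a methyl group, cis to the dipole on the far carbon of the vinyl group, to the methylene end of a vinyl azomethine ylide, giving an N-methyl-1-aminodiene. The reactant `[CH2:7]=[N+:4](c1ccncc1)[C-:9](C)[CH:3]=[C:5](C)[CH3:6]` carries two formal charges on neighbouring atoms: plus on N4, minus on C9. N4 is double-bonded to C7, a methylene carbon with two hydrogens of its own, and singly bonded to C9 and to a pyridine ring, through the ring carbon opposite the ring nitrogen. C9 bears a methyl group and the vinyl carbon C3. C3 carries one hydrogen and a double bond to C5. C5 bears two methyl groups, and one of them is C6, the carbon that holds H6. C6 and C7 are linked through C5, C3, C9 and N4. In the same step C5-C3 drops to a single bond, C6-C5 rises to a double bond, C3-C9 rises to a double bond and N4-C7 drops to a single bond. In the product `[CH2:6]=[C:5](C)/[CH:3]=[C:9](/C)[N:4]([CH3:7])c1ccncc1` the formal charges are gone: C7 is a methyl group on the neutral N4, and C6 is a methylene end. Both barriers start from the reactant at its lowest located minimum; B3LYP-D3(BJ)/def2-SVP, gas phase, is the level of geometries, harmonic frequencies and energies alike; in this class one molecule passes through the saddle point. Vibrations keep half a quantum each even at absolute zero: the zero-point energy; its change on the way to the saddle point goes into the barrier. -1.8 kcal/mol: that is the correction of this step, whose barrier is 4.9 kcal/mol in electronic energy and 3.1 kcal/mol with zero-point energy. 127 steps of the class are counted: their median correction is -1.6 kcal/mol, and four of five run from -2.1 kcal/mol to -1.2 kcal/mol; this step's correction lies inside that range. The class's lesson for a further step: electronic barrier less 1.6 kcal/mol for the barrier with zero-point energy; a margin of 0.5 kcal/mol covered at least four in five counted steps. On this step the rule predicts 3.3 kcal/mol, the calculation finds 3.1 kcal/mol, 0.2 kcal/mol away, inside the margin.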